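`c1ccc([c:5](c1)[CH:7]1[CH2:4][CH2:1][CH2:6][CH2:2][CH2:3]1)OCC(=O)c1ccc(nc1)Cl`

This molecule carries a cyclohexane ring, a benzene ring and a chloropyridine ring. The cyclohexane hangs from the benzene ring by the bond C7-C5, and the neighbouring benzene carbon bears an ether oxygen. From that oxygen a methylene and a ketone lead on to the chloropyridine, where the chlorine sits across the ring from the ketone, on a carbon next to the nitrogen.

`c1ccc([c:5](c1)[CH:7]1[CH2:4][CH2:1][CH2:6][CH2:2][CH2:3]1)OCC(=O)c1ccc(nc1)Cl`

The moving part is the saturated ring C7-C3-C2-C6-C1-C4, and everything else in the drawing hangs off C7 by way of C5. What happens here is a cyclohexane ring leaving its chair. Both ends of the step carry the same bonds and the same drawing. The source of energies and structures is a neural network potential, OrbMol v2.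

The forecaster saw every ring bond staggered in the chair and took the long side chain, with its ketone and chloropyridine, for a spectator that might relax a little. Leaving the chair, the forecaster reasoned, meant crossing a half-chair-like region where much of the ring came into a plane and several torsions eclipsed, and this region would set the barrier. The forecaster held that the barrier would stay near that of plain cyclohexane, as a lone substituent changes it only modestly. Flattening far from C7 would hardly disturb the aryl group, whereas flattening near C7 would worsen its gauche contacts with C3 and C4, and the forecaster therefore put the lowest path away from C7. The forecaster also noted that the ortho-substituted aryl group was somewhat crowded in the chair and that wider angles at C7 could ease this. For the end point, the forecaster counted some leftover eclipsing and a flagpole-like contact, and judged that the aryl group could take a pseudo-equatorial, isoclinal site at little extra cost. With the ring's flexibility perhaps relieving the ortho contact, the forecaster placed the end point at about the parent value and left the barrier essentially unchanged.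

Here is what the calculation found. C5 on C7 is equatorial in the starting chair. From the chair the ring passes to a twist-boat. The total pucker of the ring reads 0.60 Å at the transition state, against 0.58 Å in the chair and 0.80 Å in the twist-boat. Counting starts at the starting minimum, in gas-phase electronic energy, where nothing else is named. The climb out of the chair costs a 10.9 kcal/mol barrier in electronic energy. The barrier is that of one initial conformer. For the barrier in electronic energy the forecast stood at 10.8 kcal/mol, 0.1 kcal/mol too low. The second minimum sits 5.4 kcal/mol above the first in electronic energy. On end minus start in electronic energy the forecaster said 5.6 kcal/mol, which is 0.2 kcal/mol too high. The potential stands in for ωB97M-V/def2-TZVPD. The same profile carries a return barrier of 5.5 kcal/mol in electronic energy. The thermal correction gives a free energy barrier of 11.2 kcal/mol at 298 K (low modes after Grimme). The free energy of the step at 298 K comes to 5.6 kcal/mol. Other ways out of this chair, and the other chair, were not computed.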